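`COC(=O)[CH:1]=[N+:3]=[N-:8].C[C:5]([N+](=O)[O-])=[CH2:4]`

C1-C5 and N8-C4 are the two bonds to be made: C1-C5 forms between the diazo carbon and the substituted carbon of the alkene, and N8-C4 forms between the terminal nitrogen and the methylene carbon of the alkene. In the same step C1-N3 drops to a single bond and C5-C4 drops to a single bond. No bond breaks as drawn, and every atom of the two reactants reappears in the one product. The whole reaction reads `COC(=O)[CH:1]=[N+:3]=[N-:8].C[C:5]([N+](=O)[O-])=[CH2:4]>>COC(=O)[C@H:1]1[N:3]=[N:8][CH2:4][C@@:5]1(C)[N+](=O)[O-]`.

One reactant is methyl diazoacetate, `COC(=O)[CH:1]=[N+:3]=[N-:8]`. Its reacting chain runs from C1 through N3 to N8. C1 carries one hydrogen and the methyl ester group, N3 is the central nitrogen with a formal positive charge, and N8 is the terminal nitrogen with a formal negative charge and no substituent. The other reactant is a nitroalkene, `C[C:5]([N+](=O)[O-])=[CH2:4]`. Its C5 carries a methyl group and a nitro group and has no hydrogen, whereas C4 is an unsubstituted methylene end with two hydrogens.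

The product is `COC(=O)[C@H:1]1[N:3]=[N:8][CH2:4][C@@:5]1(C)[N+](=O)[O-]`, a five-membered ring whose atoms run in the order C1, N3, N8, C4, C5. A double bond joins N3 and N8 in this ring, and neither nitrogen carries a formal charge. The methyl ester group stays on C1, beside its one hydrogen. The methyl group and the nitro group both stay on C5, which now bears no hydrogen and has four neighbours other than hydrogen. C4 is the ring methylene, placed between N8 and C5. The ester and nitro groups therefore stand on neighbouring ring atoms, C1 and C5, and both of these carbons are drawn as stereocentres.

As drawn, this reaction is a 1,3-dipolar cycloaddition of a diazo compound to an alkene; a card of that class is counted over 55 such reactions that we have computed ourselves, each with a path that joins its two ends; all of them are computed here along the path that bonds the substituted carbon of the alkene to the carbon end of the dipole, pair a diazo compound with a 1,1-disubstituted alkene, and vary in the group on the diazo carbon and in the second group on the carbon that bears a methyl group. Energies are electronic energies at ωB97M-V/def2-TZVP//B3LYP-D3(BJ)/def2-SVP in the gas phase; a barrier counts from the separated molecules. On the card the middle eight tenths of the barriers run from 13.5 kcal/mol to 24.3 kcal/mol, around a median of 18.8 kcal/mol. With each member left out in turn, the median of the others misses its barrier by 3.3 kcal/mol on the mean and comes within two kcal/mol for 47% of them. For this reaction the estimate, the median of the other members, is 19.0 kcal/mol. Computed for this reaction itself, the barrier is 18.0 kcal/mol. This barrier lies inside the span in which eight of ten of the card's barriers lie. At 1.0 kcal/mol too high, the estimate's miss is smaller than the card's mean error of 3.3 kcal/mol. At the saddle point, for C1-C5 the card's middle eight tenths run from 2.23 Å to 2.31 Å, the card's estimate is 2.27 Å, the calculated length 2.26 Å; for N8-C4 the card's middle eight tenths run from 2.04 Å to 2.27 Å, the card's estimate is 2.13 Å, the calculated length 2.07 Å. By how far its bonds have changed, this is an early transition state.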